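On seeing `Fc1ccccc1[C:3](=[O:7])[SiH3:4]>>Fc1ccccc1[C:3][O:7][SiH3:4]`, the forecaster thought of silicon and its strong pull toward oxygen.

The step drawn here, read from left to right, is a 1,2-shift of silicon from carbon to oxygen in an acylsilane.

Which atoms take part? The left side shows C3 joined to the benzene ring, to Si4 and, by a double bond, to O7. The ring carries fluorine on the carbon next to the one that holds C3, and this part stays as drawn on both sides. Si4 keeps its three hydrogens throughout. The right side shows C3 joined only to the ring and to O7, and Si4 now sits on O7. So Si4-O7 forms, Si4-C3 breaks, and C3-O7 drops to a single bond. The drawn right side leaves C3 with just two bonds.

What should this exchange cost? The forecaster reasoned that the strong bond from silicon to oxygen would drive the migration. It argued that the carbene at C3 would still be high in energy. The forecaster thought the ring and O7 would ease that carbene a little. It concluded that the step as a whole should run uphill.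

What should the transition state look like? The forecaster pictured Si4 partly bonded to both C3 and O7. It reasoned that an uphill step would have a transition state resembling the high-energy carbene. The forecaster concluded that the saddle point should be late. Si4-C3 should be stretched well beyond its length in the reactant, and Si4-O7 should already be fairly short. A figure for the barrier and a figure for each of these two distances would complete the forecast.

What sort of saddle point does the calculation reach? The optimised structure has a single imaginary frequency of 108i cm-1. In the motion across it, of the stretching of the two forming and breaking bonds in the imaginary mode, Si4-C3 makes up 80%.

Take the bond that breaks. Si4-C3 begins with an Si4-C3 distance of 1.95 Å at the reactant end of the path. Along the path comes an Si4-C3 distance of 2.08 Å at the transition state. The forecast of 2.25 Å for Si4-C3 came out 0.17 Å too long.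

Now the bond that forms. The computed geometry holds an Si4-O7 distance of 1.81 Å. The forecast of 1.95 Å for Si4-O7 came out 0.14 Å too long, which counts as a hit. The path ends with an Si4-O7 distance of 1.73 Å at the product end of the path.

How do the two ends of the path compare in energy, and how high is the pass between them? Energies here need a convention. Unless something else is named, an energy here is a free energy (harmonic, 1 atm) at ωB97M-V/def2-TZVP on geometries from B3LYP-D3(BJ)/def2-SVP in the gas phase, and a barrier is counted from the minimum at the reactant end of the path. The calculation assigns the step a reaction energy in free energy (harmonic, 1 atm) between the minima at the two ends of the path at ωB97M-V/def2-TZVP//B3LYP-D3(BJ)/def2-SVP in the gas phase that comes to 27.2 kcal/mol. The climb comes out as a 29.5 kcal/mol barrier in free energy (harmonic, 1 atm) above the minimum at the reactant end of the path at ωB97M-V/def2-TZVP//B3LYP-D3(BJ)/def2-SVP in the gas phase. The blind forecast of 29.0 kcal/mol for the barrier in free energy (harmonic, 1 atm) above the minimum at the reactant end of the path at ωB97M-V/def2-TZVP//B3LYP-D3(BJ)/def2-SVP in the gas phase came out 0.5 kcal/mol too low, which counts as a hit.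

Where does the electron density go on the way up? One more convention comes in here. By bond order is meant the Wiberg bond order in the IAO basis, by charge the IAO charge, at B3LYP-D3(BJ)/def2-SVP. Si4 carries a charge of 0.57 e on Si4 at the reactant end of the path and a charge of 0.82 e on Si4 at the transition state. O7 carries a charge of -0.38 e on O7 at the reactant end of the path and a charge of -0.48 e on O7 at the transition state. C3 carries a charge of 0.12 e on C3 at the reactant end of the path and a charge of 0.02 e on C3 at the transition state.

The last question concerns the position of the saddle point on the path. The optimised structure holds an Si4-O7 bond order of 0.48, an Si4-C3 bond order of 0.45 and a C3-O7 bond order of 1.50. In terms of progress, Si4-O7 has made 68% of its change in bond order. Likewise, Si4-C3 has made 55% of its change in bond order. The two forming and breaking bonds have made 62% of their change in bond order on average, and the calculation adds a synchronicity of 0.90 at the transition state. The blind forecast that the transition state would be late holds: the saddle point is late.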